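`F[C:7]1=[CH:2][C@H:3]2O[C@@H:1]1[CH:5]=[CH:4]2>>F[C:7]#[CH:2].o1[cH:3][cH:4][cH:5][cH:1]1`

`C[Si](C)(C)C[C:7]1=[CH:2][C@H:3]2O[C@@H:1]1[CH:5]=[CH:4]2>>C[Si](C)(C)C[C:7]#[CH:2].o1[cH:3][cH:4][cH:5][cH:1]1`

As drawn, from left to right, either reaction is a retro-Diels-Alder loss of an alkyne from a 7-oxanorbornadiene to a furan.

One group separates the two structures, and it stands on C7: a fluorine atom in the fluoro member, a methylene carbon bearing a trimethylsilyl group in the (trimethylsilyl)methyl member. The rest of the two reactants is drawn alike. Each has a ring of six carbons with an oxygen bridging C1 and C3. These two bridgehead carbons each carry a hydrogen, and they are also linked by two double bonds, one between C4 and C5, the other between C7 and C2, with a hydrogen on C2. In both reactions C3-C2 and C1-C7 break, and no bond forms between atoms that were apart. The changed group thus sits directly on an atom that loses a bond. C7-C2 rises to a triple bond, C3-C4 and C5-C1 each rise to a double bond, and C4-C5 drops to a single bond. The two bonds to the oxygen stay in place. C1, C3, C4, C5 and the oxygen make up the five-membered ring of furan, the same product in both reactions. The other product is an alkyne built on C7 and C2, with a hydrogen on C2 and the changed group on C7.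

The two barriers have one kind of zero: the reactant at its lowest located minimum; no lower barrier is named where the two lie within 1.0 kcal/mol; one set of geometries, from the gas phase, serves both media; the numbers compared are electronic energies at B3LYP-D3(BJ)/def2-SVP.

The barriers in the gas phase are 43.5 kcal/mol for the fluoro member and 35.4 kcal/mol for the (trimethylsilyl)methyl member; between the two lies a gap of 8.1 kcal/mol, the (trimethylsilyl)methyl member being the lower.

For the fluoro member the barrier in a conductor-like polarizable continuum model of acetonitrile is 43.7 kcal/mol, for the (trimethylsilyl)methyl member it is 36.0 kcal/mol: the two lie 7.7 kcal/mol apart, and the (trimethylsilyl)methyl member has the lower barrier.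

From the gas phase to the conductor-like model of acetonitrile the fluoro member's barrier moves by +0.2 kcal/mol and the (trimethylsilyl)methyl member's by +0.6 kcal/mol; with its sign, as the (trimethylsilyl)methyl member's barrier less the fluoro member's, the gap reads -8.1 kcal/mol and then -7.7 kcal/mol: a move of 0.4 kcal/mol.

For the 202 pairs counted in this class, which 157 reactions make up, a gap moves by 0.3 kcal/mol in the median where a barrier moves by 0.2 kcal/mol (sizes alone), and by 0.5 kcal/mol or less in eight pairs of ten; counted over the 95 pairs whose gap is called in the gas phase: the same order in the conductor-like model of acetonitrile in 90, the other order in none, too close to call in 5; the count holds this pair too.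

If a further pair of this class is in question, the gap in the gas phase stands for the gap in the conductor-like model of acetonitrile, give or take 0.5 kcal/mol in eight cases of ten; a barrier by itself moves by 0.2 kcal/mol in the median, no further than a gap (0.3 kcal/mol); these numbers are on the change of medium alone, not on how true the continuum model is.

For this pair the gap's move is 0.4 kcal/mol: within the 0.5 kcal/mol of eight in ten; the order of the two holds, with the (trimethylsilyl)methyl member the lower in the gas phase as in the conductor-like model of acetonitrile.

How often such an estimate holds was counted on some computed cases of the class; for further cases it may hold less often.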